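`[H]/[N:5]=[CH:8]/[C:9](C)=[CH:7]\[OH:6].C=[CH:2]O`

Student: How far does the barrier of this step differ from one level of theory to another?

Tutor: Start with the bonds, because the barrier belongs to them. C7-C2 forms, N5-H2 forms, and C2-H2 breaks. Now read the two partners as drawn. In `[H]/[N:5]=[CH:8]/[C:9](C)=[CH:7]\[OH:6]`, N5 is double-bonded to C8, C8 is joined to C9, which carries a methyl group, and C9 is double-bonded to C7, which carries the hydroxyl oxygen O6. In `C=[CH:2]O`, C2 carries a hydroxyl group and H2, and it is double-bonded to a methylene end. The two molecules become one, `C=[C:2](O)[CH:7]([OH:6])/[C:9](C)=[CH:8]\[NH2:5]`. There C2 is bonded to C7, and the former H2 is bonded to N5. Along the chain, N5-C8 drops to a single bond, C9-C8 rises to a double bond, and C7-C9 drops to a single bond. All of this happens in the same step. At the saddle point, six of the seven named atoms form a ring: C2, C7, C9, C8, N5 and H2, with O6 outside it.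

The saddle point and the minima on both sides were optimised at B3LYP-D3(BJ)/def2-SVP, and every other level is a single point on those geometries. Two questions are open. How high does this saddle point stand above the two separated molecules? And how far does that number differ at each of the other levels? What follows is electronic energy at B3LYP-D3(BJ)/def2-SVP in the gas phase wherever nothing else is named, with each barrier counted from the separated molecules.

Take the shifts ahead of the barriers. Three other levels are at hand, and one of them keeps the basis set of the geometry's own level. In electronic energy in the gas phase, the change from B3LYP-D3(BJ)/def2-SVP to B3LYP/def2-SVP//B3LYP-D3(BJ)/def2-SVP raises the barrier, counted from the separated molecules, by 6.3 kcal/mol. The remaining two share a different basis set, and each brings a functional of its own, so take them one functional after the other. In electronic energy in the gas phase, the change from B3LYP-D3(BJ)/def2-SVP to M06-2X/def2-TZVP//B3LYP-D3(BJ)/def2-SVP raises the barrier, counted from the separated molecules, by 3.5 kcal/mol. In electronic energy in the gas phase, the change from B3LYP-D3(BJ)/def2-SVP to ωB97M-V/def2-TZVP//B3LYP-D3(BJ)/def2-SVP raises the barrier, counted from the separated molecules, by 4.5 kcal/mol.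

Now the barriers themselves, in the same order. For this saddle point the calculation gives a barrier in electronic energy above the separated molecules at B3LYP-D3(BJ)/def2-SVP in the gas phase that comes to 49.3 kcal/mol. Beside it stands a barrier in electronic energy above the separated molecules at B3LYP/def2-SVP//B3LYP-D3(BJ)/def2-SVP in the gas phase that comes to 55.6 kcal/mol. Then comes a barrier in electronic energy above the separated molecules at M06-2X/def2-TZVP//B3LYP-D3(BJ)/def2-SVP in the gas phase that comes to 52.8 kcal/mol. The last single point yields a barrier in electronic energy above the separated molecules at ωB97M-V/def2-TZVP//B3LYP-D3(BJ)/def2-SVP in the gas phase that comes to 53.8 kcal/mol.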